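Let us put the step on the board: `C[C:8](C)=[N:6][CH2:3][C:9](C)(C)[CH3:1]>>C[C:8](C)=[NH+:6][CH2-:3].C[C:9](C)=[CH2:1]`. On the left, C8 carries two methyl groups and a double bond to N6. N6 is joined to the methylene carbon C3, and C3 is joined to C9, a quaternary carbon. C9 bears two plain methyl groups and a third methyl carbon, C1, and C1 carries H1.

Now we read across the arrow. C1-H1 breaks, C9-C3 breaks, and the new bond N6-H1 forms. C9-C1 rises to a double bond, so one product is the alkene `[CH2:1]=[C:9](C)C`. The other product, `[CH2-:3][NH+:6]=[C:8](C)C`, is drawn with a formal positive charge on N6 and a formal negative charge on C3. At the saddle point, five of the six named atoms, N6, C3, C9, C1 and H1, form a ring, and C8-N6 lies outside it.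

The saddle point and the minima on both sides were optimised at B3LYP-D3(BJ)/def2-SVP in gas phase. We then take B3LYP/def2-SVP and M06-2X/def2-TZVP as single points on those structures. How high is this barrier at each level? How far apart do the levels put it? And what do they give for the reaction energy?

We settle a convention now: unless something else is named, an energy here is an electronic energy at B3LYP-D3(BJ)/def2-SVP in the gas phase, and a barrier is counted from the minimum at the reactant end of the path. The shifts come before the barriers. We start with the dispersion term: at B3LYP-D3(BJ)/def2-SVP, in electronic energy, the D3(BJ) dispersion term lowers the barrier, counted from the minimum at the reactant end of the path, by 1.1 kcal/mol. Next we turn to the other single point: in electronic energy in the gas phase, the change from B3LYP-D3(BJ)/def2-SVP to M06-2X/def2-TZVP//B3LYP-D3(BJ)/def2-SVP raises the barrier, counted from the minimum at the reactant end of the path, by 7.3 kcal/mol.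

With both shifts on the board, we write up the barriers themselves, in the same order: Keeping the structures of the saddle point and of the minima on both sides as B3LYP-D3(BJ)/def2-SVP gave them, the barrier in electronic energy above the minimum at the reactant end of the path in the gas phase is 69.9 kcal/mol at B3LYP-D3(BJ)/def2-SVP, 71.0 kcal/mol at B3LYP/def2-SVP and 77.2 kcal/mol at M06-2X/def2-TZVP.

The two ends of the path remain. We begin this column with a 48.8 kcal/mol reaction energy in electronic energy between the minima at the two ends of the path at B3LYP-D3(BJ)/def2-SVP in the gas phase. Beside it we write a 48.1 kcal/mol reaction energy in electronic energy between the minima at the two ends of the path at B3LYP/def2-SVP//B3LYP-D3(BJ)/def2-SVP in the gas phase. The third entry is a 53.5 kcal/mol reaction energy in electronic energy between the minima at the two ends of the path at M06-2X/def2-TZVP//B3LYP-D3(BJ)/def2-SVP in the gas phase.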